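The drawing `C[C:10]([CH3:8])=[C:7](C)[CH-:1][N+:6]#[C:3]c1ccoc1>>C[C:10](=[CH2:8])/[C:7](C)=[CH:1]\[N:6]=[CH:3]\c1ccoc1` places a furan ring on C3, the carbon that receives the hydrogen, and on C10 a methyl group, C8 with H8 among its three hydrogens, that gives it up. As drawn, from left to right, this step is a [1,6] shift of hydrogen from a methyl group, cis to the dipole on the far carbon of the vinyl group, to the nitrile carbon of a C-vinyl nitrile ylide, giving a 2-azatriene.

In the reactant `C[C:10]([CH3:8])=[C:7](C)[CH-:1][N+:6]#[C:3]c1ccoc1`, C3 has a triple bond to N6, which bears the formal positive charge. N6 is joined to C1, which bears one hydrogen and the formal negative charge. C1 is joined to C7, which carries a methyl group and has a double bond to C10. C10 carries C8 and a second methyl group. The H8-C8 bond breaks and the H8-C3 bond forms. C8-C10 rises to a double bond, C7-C1 rises to a double bond, and C10-C7 drops to a single bond. In the product `[CH2:8]=[C:10](C)/[C:7](C)=[CH:1]\[N:6]=[CH:3]\c1ccoc1`, which has no formal charges, C8 is a methylene end, and C3 bears the former H8 and the furan ring, with a double bond to N6.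

Both barriers are electronic energies in the gas phase, counted from the reactant at its lowest located minimum, on geometries from B3LYP-D3(BJ)/def2-SVP. 13.3 kcal/mol at B3LYP/def2-SVP, 11.5 kcal/mol at B3LYP-D3(BJ)/def2-SVP: this step's barrier moves by -1.8 kcal/mol between the two. In its class 166 steps are computed alike, median move -1.9 kcal/mol; eight of ten of those steps lie between -3.2 kcal/mol and -0.7 kcal/mol: this step lies inside that span. The class's median added to the barrier at B3LYP/def2-SVP estimates the barrier at B3LYP-D3(BJ)/def2-SVP for a next step computed alike, 1.3 kcal/mol being the allowance: no fewer than eight of ten counted steps lay within the allowance. By themselves this step's two barriers differ by 1.8 kcal/mol; counting the median in, the sum is 11.4 kcal/mol, the distance 0.1 kcal/mol: within the allowance. This step belongs to the 166 steps counted.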